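`CO[B:8](OC)[CH2:1]/[CH:9]=[CH:4]\C.FC(F)[CH:2]=[O:5]`

Two methoxy groups sit on boron B8, a methyl group and a hydrogen sit on C4, and a difluoromethyl group and a hydrogen sit on C2 in the reaction as drawn, `CO[B:8](OC)[CH2:1]/[CH:9]=[CH:4]\C.FC(F)[CH:2]=[O:5]>>CO[B:8](OC)[O:5][C@@H:2](C(F)F)[C@H:4](C)[CH:9]=[CH2:1]`.

The step drawn here, read from left to right, is an allylboration of an aldehyde.

What is the boron partner? It is a chain of three carbons, C1, C9 and C4, with boron attached at C1. C1 is a methylene carbon, and C9 carries one hydrogen. The double bond lies between C9 and C4 and is drawn cis. Boron B8 has three neighbours: C1 and the two oxygens of its methoxy groups.

What is the other partner? It is an aldehyde with a double bond between C2 and O5. The carbon next to C2 bears two fluorines and one hydrogen.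

Which bonds form, and which break? Two bonds form. C4-C2 joins the methyl-bearing end of the chain to the aldehyde carbon, and B8-O5 joins boron to the aldehyde oxygen. One bond breaks: C1-B8, which is the link between boron and the chain.

What happens to the remaining bonds of the reacting atoms? Three bonds change their order in the same step. C9-C1 rises to a double bond, C4-C9 drops to a single bond, and O5-C2 drops to a single bond.

What does the product look like? C1 is now the methylene end of a terminal double bond to C9. C4 bears the methyl group, a hydrogen, C9 and C2. C2 bears the difluoromethyl group, a hydrogen, O5 and C4. Both C2 and C4 are drawn as stereocentres, and they are neighbours. Boron is bonded to three oxygens, O5 and the two of the methoxy groups, and to no carbon.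

What shape do the reacting atoms take at the saddle point? C1, C9, C4, C2, O5 and B8 form a ring of six atoms there, and the ring is a boat.

Energies are electronic, at B3LYP-D3(BJ)/def2-SVP in the gas phase, counted from the complex of the two partners; how far a bond has come means the share made of its change in Wiberg bond order between the path's two ends. This step's barrier is 9.3 kcal/mol and its reaction energy -42.1 kcal/mol. The saddle point in numbers: C4-C2 2.38 Å (bond order 0.24), B8-O5 1.63 Å (bond order 0.59) and C1-B8 1.72 Å (bond order 0.73).

On the mean the three forming and breaking bonds have come 33% of their way at the saddle point; the 67 steps of its class computed alike show a median of 38%, eight of ten between 29% and 45%: this step lies inside that span. Cut in two at their median reaction energy, -36.4 kcal/mol, these steps part so: the more downhill half has its saddle points at a median of 34%, the other half at 43%: in this class the bonds have come less far at the saddle points of the more downhill steps; this step is of the more downhill half. Taken class by class, 87 classes computed alike: the classes' saddle points lie at a median of 27% in the third with the most downhill median reaction energies (-107.9 kcal/mol to -31.5 kcal/mol), 39% in the middle third, 51% in the third at the uphill end (-9.5 kcal/mol to +39.7 kcal/mol); this step's class, at -36.4 kcal/mol, belongs to the first third; for related steps textbooks know this direction, the more downhill the earlier the saddle point, as the Hammond postulate.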